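In `c1ccc([CH:7]=[N+:5]=[N-:8])cc1.C[C:9]1=[CH:2]C1>>C[C@:9]12C[C@H:2]1[N:8]=[N:5][C@H:7]2c1ccccc1`, the bonds you have to make are C7-C9 and N8-C2, and no bond has to break outright. As drawn, from left to right, this step is a 1,3-dipolar cycloaddition of a diazo compound to an alkene.

What are you looking at on the left of the arrow? One molecule is phenyldiazomethane. Its chain runs from C7 through N5 to N8: C7 carries a hydrogen and a phenyl ring, N5 in the middle carries a formal plus charge, and N8 at the end carries a formal minus charge. The other molecule is a methylcyclopropene, a three-membered ring made of C9, C2 and a methylene carbon that has no label. A double bond joins C9 to C2. C9 carries the methyl group and C2 carries a hydrogen.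

Which end of the diazo compound goes to which alkene carbon? As drawn, C7 attaches to C9, the carbon with the methyl group, and N8 attaches to C2, the carbon with the hydrogen. C7-C9 forms and N8-C2 forms. Meanwhile C7-N5 drops to a single bond, and C9-C2 drops to a single bond. You will see N5 and N8 drawn with a double bond on both sides of the arrow. At the saddle point the reacting atoms form a ring of five atoms.

And what is new on the right? A five-membered ring of C7, C9, C2, N8 and N5 now shares C9-C2 with the three-membered ring, and the formal charges are gone. C7, C9 and C2 are each drawn as stereocentres.

On geometries from B3LYP-D3(BJ)/def2-SVP throughout: electronic energies in the gas phase, with barriers from the separated molecules. Between B3LYP-D3(BJ)/def2-SVP and B3LYP-D3(BJ)/def2-TZVP this step's barrier moves by +2.5 kcal/mol: from 7.9 kcal/mol to 10.4 kcal/mol. For that change the class's median is +2.9 kcal/mol over 633 steps computed alike; eight of ten lie between +2.1 kcal/mol and +4.3 kcal/mol; this step lies inside that span. What to allow for on a next step of this class computed alike: 1.4 kcal/mol around the barrier at B3LYP-D3(BJ)/def2-SVP with the class's median added, as in eight of ten or more of these steps. Held against this step: the sum, 10.8 kcal/mol, lies 0.4 kcal/mol from the barrier at B3LYP-D3(BJ)/def2-TZVP, 10.4 kcal/mol: inside the allowance.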